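The forecaster thought of one thing on seeing the structures: where each hydrogen should go. Here is the step as drawn: `[BH3-:5][NH3+:7].C/[N:2]=[CH:4]/CCC#N>>[BH2:5][NH2:7].C[NH:2][CH2:4]CCC#N`. As drawn, from left to right, this step is a transfer of two hydrogens from an amine borane to an imine. Partner A is `[BH3-:5][NH3+:7]`, which bears H7, B5, H5 and N7, and partner B is `C/[N:2]=[CH:4]/CCC#N`, which bears N2 and C4.

Let us read the drawing slowly. Partner A joins B5 to N7, with a formal negative charge on boron and a formal positive charge on nitrogen. B5 carries H5, and N7 carries H7. Partner B has a double bond between N2 and C4, a methyl group on N2, and on C4 a chain that ends in a cyano group. Two bonds form, H7-N2 and H5-C4, and two break, H7-N7 and B5-H5, while C4-N2 drops to a single bond.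

The forecaster reasoned that H5 should reach C4 as a hydride and that H7 should reach N2 as a proton. The forecaster pictured both moves in one cyclic arrangement through B5, H5, C4, N2, H7 and N7. The forecaster argued that the weak, hydridic bond at boron should ease the climb. It reasoned that negative charge arriving on N2 should assist the proton. The forecaster guessed a barrier above the complex of the two partners from those two thoughts. It expected a strongly exergonic step, and it concluded that the transition state would be central. It reasoned that the proton should trail the hydride and that the distance from nitrogen to that hydrogen should be soft. The forecaster guessed one length for each new bond, and it expected H7 to stand slightly farther from N2 than H5 from C4.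

Now the distances at the transition state, beginning with the hydrogen that arrives at nitrogen. The optimised structure has H7-N2 measuring 1.35 Å at the transition state, and the forecast of 1.45 Å for H7-N2 proved 0.10 Å too long, which counts as a hit. Next we look at C4, where the calculation shows H5-C4 measuring 1.55 Å. The forecast of 1.40 Å for H5-C4 proved 0.15 Å too short. So the guess that H7 would stand slightly farther from N2 than H5 from C4 does not hold.

What of the two bonds that are being given up? The path starts with H7-N7 measuring 1.05 Å at the reactant end of the path and B5-H5 measuring 1.23 Å. At the transition state we find H7-N7 measuring 1.24 Å at the transition state and B5-H5 measuring 1.34 Å. And the two new bonds? The path finishes with H7-N2 measuring 1.02 Å at the product end of the path and H5-C4 measuring 1.11 Å.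

Now we ask how the whole change is organised. The path runs in one stage, and along the path H7-N2 and H5-C4 change together. How far has each bond come? By bond order is meant the Wiberg bond order in the IAO basis, by charge the IAO charge, at B3LYP-D3(BJ)/def2-SVP. For the two new bonds we have H7-N2 with a bond order of 0.39 at the transition state and H5-C4 with a bond order of 0.31. The two bonds on their way out show H7-N7 with a bond order of 0.51 and B5-H5 with a bond order of 0.62. Between the heavy atoms we have C4-N2 with a bond order of 1.48 and B5-N7 with a bond order of 0.93. On average the four forming and breaking bonds stand at 35% of their change in bond order. H7-N2, H5-C4, H7-N7 and B5-H5 are about equally far along at the transition state. By these bond orders, the guess that the proton would trail the hydride does not hold. On the look of the transition state, the blind forecast that the transition state would be central does not hold: the transition state is early.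

One last look at the separate partners concerns their frontier orbitals. The gap from the HOMO of partner A to the LUMO of partner B at B3LYP-D3(BJ)/def2-SVP, 6.9 eV, is smaller than the gap from the HOMO of partner B to the LUMO of partner A at B3LYP-D3(BJ)/def2-SVP, 7.2 eV.

We turn now to energies, and what follows is free energy (harmonic, 1 atm) at ωB97M-V/def2-TZVP on geometries from B3LYP-D3(BJ)/def2-SVP in the gas phase, with each barrier counted from the complex of the two partners, wherever nothing else is named. Taking the step as a whole, the calculation gives a -21.1 kcal/mol reaction energy at ωB97M-V/def2-TZVP//B3LYP-D3(BJ)/def2-SVP in the gas phase, in free energy (harmonic, 1 atm), between the minima at the two ends of the path. The climb from the complex comes out as a 22.3 kcal/mol barrier at ωB97M-V/def2-TZVP//B3LYP-D3(BJ)/def2-SVP in the gas phase, in free energy (harmonic, 1 atm), above the complex of the two partners. The blind forecast of 20.0 kcal/mol for the barrier in free energy (harmonic, 1 atm) above the complex of the two partners at ωB97M-V/def2-TZVP//B3LYP-D3(BJ)/def2-SVP in the gas phase proved 2.3 kcal/mol too low.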